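`c1coc(/[CH:8]=[CH:5]\[CH2:1][O:7][C:9]#[N:3])c1>>c1coc([C@@H:8]([N:3]=[C:9]=[O:7])[CH:5]=[CH2:1])c1`

`CC(C)O/[CH:8]=[CH:5]\[CH2:1][O:7][C:9]#[N:3]>>CC(C)O[C@@H:8]([CH:5]=[CH2:1])[N:3]=[C:9]=[O:7]`

Each of the two reactions drawn here, read from left to right, is a [3,3]-sigmatropic rearrangement of an allylic cyanate or thiocyanate to an isocyanate or isothiocyanate.

One thing differs between the two structures: the group on C8. In the 2-furyl member it is a furan ring of five atoms, bonded to C8 through a ring carbon next to the ring oxygen. In the isopropoxy member it is an oxygen carrying an isopropyl group, bonded to C8 through that oxygen. The rest of each reactant is the same chain: C8 is double-bonded to C5, C5 is bonded to the methylene carbon C1, C1 carries O7, and O7 carries the cyano group, with C9 triple-bonded to N3.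

In both reactions N3-C8 forms and O7-C1 breaks. The reacting atoms form a ring of six atoms at the transition state: N3, C9, O7, C1, C5 and C8. C1-C5 rises to a double bond, C5-C8 drops to a single bond, and C9-O7 rises to a double bond. N3-C9 is triple in the reactants and double in the products. The changed group therefore sits on an atom that gains a bond. Each product is an isocyanate, and its C8 is a stereocentre carrying a hydrogen, the changed group, N3 and a vinyl group made of C5 and C1.

Either member's barrier starts from the reactant at its lowest located minimum; gaps of 1.0 kcal/mol or less are left uncalled; every barrier below is computed at B3LYP-D3(BJ)/def2-SVP in the gas phase; each structure is optimised at B3LYP-D3(BJ)/def2-SVP, and the harmonic frequencies are computed on it at the same level; a free energy here means 298.15 K and an ideal gas at 1 atm for every molecule.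

In electronic energy the barrier is 13.9 kcal/mol for the 2-furyl member and 9.3 kcal/mol for the isopropoxy member: the two lie 4.6 kcal/mol apart, and the isopropoxy member has the lower barrier.

In free energy the calculation gives 13.1 kcal/mol for the 2-furyl member and 8.7 kcal/mol for the isopropoxy member, a gap of 4.4 kcal/mol with the isopropoxy member as the lower.

Going from electronic energy to free energy, the barrier of the 2-furyl member moves by -0.8 kcal/mol, that of the isopropoxy member by -0.6 kcal/mol; the isopropoxy member's barrier less the 2-furyl member's makes a gap of -4.6 kcal/mol before the change and of -4.4 kcal/mol after, a move of 0.2 kcal/mol.

Over 209 counted pairs, made of 152 reactions of this class, the same change of the kind of energy moves a barrier by 0.6 kcal/mol in the median and a pair's gap by 0.4 kcal/mol, sizes without sign; eight of ten gaps move by 1.1 kcal/mol or less; among the 143 pairs with a called gap in electronic energy the order is the same in free energy for 127, the other way round for none and too close to call for 16; this pair is among those counted.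

When a further pair of the class is taken up, carry the gap over from electronic energy to free energy unchanged and allow 1.1 kcal/mol, which covers eight cases of ten; the barriers themselves move somewhat further: 0.6 kcal/mol in the median against 0.4 kcal/mol, less than twice as far; these numbers leave aside how near the harmonic treatment comes to the truth.

Worked on this pair: a move of 0.2 kcal/mol, within the allowance of 1.1 kcal/mol; the order of the two holds, with the isopropoxy member the lower in electronic energy as in free energy.

How often such an estimate holds was counted on some computed cases of the class; for further cases it may hold less often.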